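`NC([N:8]=[O:1])[CH2:3]O`

The forecaster's first thought, as I retell it: C3 would have to do two jobs in one step. I check that against the drawing. The reactant is `NC([N:8]=[O:1])[CH2:3]O`. The product is `N[C@@H]1[N@H+:8]([O-:1])[C@H:3]1O`. H3 sits on C3, the carbon that also bears the hydroxyl group. N8 is the nitroso nitrogen, joined to O1 and to the carbon that bears the amino group. C3-H3 breaks. N8-H3 forms. C3-N8 forms, and a three-membered ring closes. In the product N8 carries a formal positive charge and O1 a formal negative one.

Now the reasoning behind the guesses. The forecaster reasoned that the nitroso nitrogen would be a poor taker of hydrogen while its double bond to oxygen is intact. It reasoned that the hydrogen would have to cross a bond still being made, and that it would sit in a bridging position. The forecaster argued that closing a small ring should cost energy at every ring atom. It thought that the separated charges of the product would find nothing around them to steady them. The amino and hydroxyl groups could help somewhat, the forecaster judged, but it thought that they could not make up for these costs. The product was therefore expected to lie above the reactant. The forecaster concluded that the transition state would be late. It pictured the carbon-nitrogen contact as already fairly short, and it expected the hydrogen to be closer to nitrogen than to carbon. The barrier should be very large, in the forecaster's view.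

I move to the computed geometry. I begin with the hydrogen. At the start the optimised structure has C3-H3 measuring 1.11 Å at the reactant end of the path. The saddle point then shows C3-H3 measuring 1.56 Å at the transition state. On the nitrogen side I find N8-H3 measuring 1.22 Å. The forecast of 1.28 Å for N8-H3 came out 0.06 Å too long, which counts as a hit. For reference, the finished bond is N8-H3 measuring 1.03 Å at the product end of the path.

Next, the ring closure. The saddle point has C3-N8 measuring 2.14 Å at the transition state. As to this contact, the forecast of 1.72 Å for C3-N8 came out 0.42 Å too short. The closed ring has C3-N8 measuring 1.50 Å at the product end of the path.

How far has each bond come? I need a convention: the charges are IAO charges and the bond orders are of Wiberg's kind, in the IAO basis, at B3LYP-D3(BJ)/def2-SVP. For the transfer, C3-H3 has covered 70% of the way to its product bond order at the transition state, and N8-H3 has covered 69% of the way to its product bond order. For the closure, C3-N8 has covered 34% of the way to its product bond order. I note that along the path C3-N8 lags behind C3-H3. I also note that the path runs in two stages through a single transition state, with no minimum between them. The nitroso bond shows an N8-O1 bond order of 1.54 at the transition state. I commit to one overall figure: on average the three forming and breaking bonds stand at 58% of their change in bond order. On the position of the saddle point: the blind forecast that the transition state would be late does not hold: the transition state is central.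

Last, the energies. The convention: energies are given in electronic energy at ωB97M-V/def2-TZVP//B3LYP-D3(BJ)/def2-SVP in the gas phase, unless something else is named, and a barrier is counted from the minimum at the reactant end of the path. Between the ends of the path the calculation gives a 19.8 kcal/mol reaction energy in electronic energy between the minima at the two ends of the path at ωB97M-V/def2-TZVP//B3LYP-D3(BJ)/def2-SVP in the gas phase. How high is the climb? A second functional gives a barrier of 46.8 kcal/mol in electronic energy above the minimum at the reactant end of the path at M06-2X/def2-TZVP//B3LYP-D3(BJ)/def2-SVP in the gas phase. The reference value is a barrier of 46.7 kcal/mol in electronic energy above the minimum at the reactant end of the path at ωB97M-V/def2-TZVP//B3LYP-D3(BJ)/def2-SVP in the gas phase. The blind forecast of 68.0 kcal/mol for the barrier in electronic energy above the minimum at the reactant end of the path at ωB97M-V/def2-TZVP//B3LYP-D3(BJ)/def2-SVP in the gas phase came out 21.3 kcal/mol too high.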